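Note to self on the insertion step `[CH-:6]=[NH2+:7].C=C=C(C)[CH3:8]>>C=C=C(C)[CH2:8][CH2:6][NH2:7]`. What the forecaster could see: the two drawn molecules, the list of bonds that change, the level and the medium. What it could not see: any energy, any length, any bond order from the calculation.

Reading the drawing is enough to set up the problem. Partner A is `[CH-:6]=[NH2+:7]`, which bears C6 and N7, and partner B is `C=C=C(C)[CH3:8]`, which bears H8 and C8. C6 carries a formal negative charge and N7 a formal positive one. C8 is a methyl carbon attached to the substituted end of the allene unit. In the product C8 is joined to C6, and H8 has left C8 and sits on C6. C8-C6 and C6-H8 are the new bonds, and C8-H8 is lost. C6-N7 is drawn double on the left and single on the right.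

Now the forecast. The forecaster reasoned that partner A behaves as a singlet carbene whose vacant orbital at C6 is filled in part by the lone pair on N7. It argued that this donation should blunt the electrophilic attack needed to start an insertion, so the barrier would be pushed up. The forecaster thought that the position of C8 next to the cumulated pi system should make its hydrogens easier to remove, and that this would take some of the cost back. The forecaster pictured a three-centre arrangement of C8, H8 and C6. It expected H8 to be stretched away from C8, somewhat past the midpoint of its transfer, while the carbon-carbon contact would still be long. The forecaster assumed that the release of energy in the step should pull the saddle point toward the reactants along the carbon-carbon coordinate, yet it judged that the midway hydrogen would leave the overall position central.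

On to the computed saddle point, geometry to begin with. The breaking bond starts from C8-H8 at 1.10 Å at the reactant end of the path, and the optimised structure has C8-H8 at 1.48 Å at the transition state. The forecast of 1.32 Å for C8-H8 was 0.16 Å too short. The hydrogen's new contact is C6-H8 at 1.24 Å, against C6-H8 at 1.10 Å at the product end of the path. The carbon-carbon contact comes out as C8-C6 at 2.46 Å at the transition state, on its way to C8-C6 at 1.55 Å at the product end of the path. For this distance, the blind forecast of 2.30 Å for C8-C6 at the transition state was 0.16 Å too short.

How far has each bond come? A convention for later: by bond order is meant the Wiberg bond order in the IAO basis, by charge the IAO charge, at B3LYP-D3(BJ)/def2-SVP. The hydrogen transfer shows C8-H8 with a bond order of 0.32 at the transition state and C6-H8 with a bond order of 0.62. In terms of progress, C8-H8 has covered 65% of the way to its product bond order, and C6-H8 has covered 65% of the way to its product bond order. For the carbon-carbon bond, C8-C6 has covered 37% of the way to its product bond order. Along the path C8-C6 lags behind C8-H8, and along the path the bonds change in one stage. The bond outside the three-membered ring of C8, H8 and C6 is C6-N7 with a bond order of 1.46 at the transition state. Over the whole set, on average the three forming and breaking bonds stand at 56% of their change in bond order. Regarding where the saddle point lies, the blind forecast that the transition state would be central holds: the saddle point is central.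

Energies come next, and the convention is this: unless something else is named, an energy here is an electronic energy at ωB97M-V/def2-TZVP on geometries from B3LYP-D3(BJ)/def2-SVP in the gas phase, and a barrier is counted from the separated molecules. What does it cost to bend each molecule into its saddle-point shape? The electronic distortion energy of partner A at B3LYP-D3(BJ)/def2-SVP in the gas phase, 2.1 kcal/mol, is smaller than that of partner B, 28.6 kcal/mol. Set against these costs is an electronic interaction energy of -20.5 kcal/mol between the two distorted partners at the transition state at B3LYP-D3(BJ)/def2-SVP in the gas phase. On the geometry level itself the climb is a 10.3 kcal/mol barrier in electronic energy above the separated molecules at B3LYP-D3(BJ)/def2-SVP in the gas phase. The single-point energies yield a 21.2 kcal/mol barrier in electronic energy above the separated molecules at ωB97M-V/def2-TZVP//B3LYP-D3(BJ)/def2-SVP in the gas phase. The blind forecast of 29.0 kcal/mol for the barrier in electronic energy above the separated molecules at ωB97M-V/def2-TZVP//B3LYP-D3(BJ)/def2-SVP in the gas phase was 7.8 kcal/mol too high.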